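`Fc1c(F)c(F)c([C:8](=[O:9])[CH2:4][B:6]2OCCCO2)c(F)c1F>>Fc1c(F)c(F)c([C:8]([O:9][B:6]2OCCCO2)=[CH2:4])c(F)c1F`

`Clc1ccc([C:8](=[O:9])[CH2:4][B:6]2OCCCO2)cc1>>Clc1ccc([C:8]([O:9][B:6]2OCCCO2)=[CH2:4])cc1`

Read from left to right, both reactions drawn here are of one class: each is a 1,3-shift of boron from carbon to oxygen in an alpha-boryl ketone.

Same in both: a six-membered boron ring, made of one boron, two oxygens and three carbons, intact from start to end. The chain is shared too. In each reactant B6 carries that ring and is bonded to the methylene carbon C4; C4 is bonded to the carbonyl carbon C8, and C8 is double-bonded to O9. Bond changes, identical for the pentafluorophenyl member and the 4-chlorophenyl member: the new bond B6-O9 forms and B6-C4 breaks. C4-C8 rises to a double bond, and C8-O9 drops to a single bond.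

The one thing that differs is the aryl ring on C8. The pentafluorophenyl member has fluorine on all five free ring carbons. The 4-chlorophenyl member has one chlorine on the ring carbon opposite the point of attachment, and hydrogen on the other four. Either ring is bonded directly to C8, and C8 is bonded to both C4 and O9, the atoms where a bond is made or broken. C8 itself keeps the same three neighbours from start to end.

Products: each is an alkene with C4 as its methylene end, double-bonded to C8. C8 carries the aryl ring and O9, and O9 is bonded to B6 with its boron ring.

The numbers compared are barriers at B3LYP-D3(BJ)/def2-SVP in the gas phase; both kinds of energy rest on the geometries computed at B3LYP-D3(BJ)/def2-SVP, and the harmonic frequencies are computed there too; the two barriers have the same kind of zero: the reactant at its lowest located minimum; gaps of 1.0 kcal/mol or less are left uncalled; for the free energies every molecule counts as an ideal gas at 1 atm and 298.15 K.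

In electronic energy the barrier is 30.3 kcal/mol for the pentafluorophenyl member and 27.2 kcal/mol for the 4-chlorophenyl member; between the two lies a gap of 3.1 kcal/mol, the 4-chlorophenyl member being the lower.

The barriers in free energy are 30.1 kcal/mol for the pentafluorophenyl member and 26.6 kcal/mol for the 4-chlorophenyl member; the 4-chlorophenyl member's is the lower by 3.5 kcal/mol.

From electronic energy to free energy the pentafluorophenyl member's barrier moves by -0.2 kcal/mol and the 4-chlorophenyl member's by -0.6 kcal/mol: the gap (the 4-chlorophenyl member's barrier less the pentafluorophenyl member's) goes from -3.1 kcal/mol to -3.5 kcal/mol and so moves by 0.4 kcal/mol.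

Taking the counted pairs of the class together, 30 pairs of 35 reactions, the median size of a barrier's move is 1.4 kcal/mol, that of a gap's move 1.0 kcal/mol; 2.0 kcal/mol or less is the move of eight gaps in ten; the order that is called in electronic energy, in 23 pairs, stands in free energy in 19, is turned round in none and is too close to call in 4; this pair is one of those counted.

With a further pair of the class in view, the estimate of the gap in free energy is the gap in electronic energy, to within 2.0 kcal/mol in eight cases of ten; against a gap's 1.0 kcal/mol, a barrier's own median move is 1.4 kcal/mol: more, but not twice as much; how true the harmonic treatment is lies outside these numbers.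

Worked on this pair: a move of 0.4 kcal/mol, within the allowance of 2.0 kcal/mol; and the order stands: the lower barrier is the 4-chlorophenyl member's in electronic energy and in free energy.

How often such an estimate holds was counted on some computed cases of the class; for further cases it may hold less often.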